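Two bonds have to be made in `[CH:6]#[N+:1][NH-:5].COC[C:3](COC)=[O:4]>>COC[C:3]1(COC)[NH:5][N:1]=[CH:6][O:4]1`: C6-O4 and N5-C3. O4-C3 drops to a single bond, and C6-N1, drawn triple on the left, is drawn double on the right. As drawn, from left to right, this step is a 1,3-dipolar cycloaddition of a nitrile imine to a carbonyl group. In the reactant N1 carries the formal positive charge and N5 the formal negative charge; the product as drawn has neither charge. C3 bears two methoxymethyl groups, and these stay on C3 throughout. The new bonds close a ring of five atoms: C3, N5, N1, C6 and O4. A saddle point lies between the two ends of this step. How high is it? Which kind of energy does a quoted barrier use, and from which zero is it counted? How far does the number move from one choice to the next?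

What follows is electronic energy at ωB97M-V/def2-TZVP on geometries from B3LYP-D3(BJ)/def2-SVP in the gas phase wherever nothing else is named, with each barrier counted from the separated molecules. This step then has a barrier in electronic energy above the separated molecules at ωB97M-V/def2-TZVP//B3LYP-D3(BJ)/def2-SVP in the gas phase that comes to 4.5 kcal/mol. Zero-point energy is the vibrational energy that a molecule keeps in its vibrational ground state. Once this term enters, the step has a barrier in electronic energy with zero-point energy above the separated molecules at ωB97M-V/def2-TZVP//B3LYP-D3(BJ)/def2-SVP in the gas phase that comes to 6.7 kcal/mol. Enthalpy comes next, and the step shows a barrier in enthalpy above the separated molecules at ωB97M-V/def2-TZVP//B3LYP-D3(BJ)/def2-SVP in the gas phase that comes to 5.8 kcal/mol. Free energy brings a barrier in free energy (harmonic, 1 atm) above the separated molecules at ωB97M-V/def2-TZVP//B3LYP-D3(BJ)/def2-SVP in the gas phase that comes to 19.5 kcal/mol. A different treatment of the low modes gives a barrier in free energy (low modes after Grimme, 1 atm) above the separated molecules at ωB97M-V/def2-TZVP//B3LYP-D3(BJ)/def2-SVP in the gas phase that comes to 19.4 kcal/mol. Changing the standard state leads to a barrier in free energy (harmonic, 1 M) above the separated molecules at ωB97M-V/def2-TZVP//B3LYP-D3(BJ)/def2-SVP in the gas phase that comes to 17.6 kcal/mol and to a barrier in free energy (low modes after Grimme, 1 M) above the separated molecules at ωB97M-V/def2-TZVP//B3LYP-D3(BJ)/def2-SVP in the gas phase that comes to 17.5 kcal/mol.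

All these numbers share one zero, the separated molecules. The two molecules can also meet in a complex at the reactant end of the path, and that minimum is a zero of its own. Counted from it, the step has a barrier in electronic energy above the complex of the two partners at ωB97M-V/def2-TZVP//B3LYP-D3(BJ)/def2-SVP in the gas phase that comes to 7.9 kcal/mol. The same zero gives a barrier in free energy (low modes after Grimme, 1 atm) above the complex of the two partners at ωB97M-V/def2-TZVP//B3LYP-D3(BJ)/def2-SVP in the gas phase that comes to 10.2 kcal/mol. How far apart do the two zeros lie? Counted from the complex of the two partners the barrier in electronic energy at B3LYP-D3(BJ)/def2-SVP in the gas phase is 7.8 kcal/mol higher than counted from the separated molecules. Keep basis-set superposition in mind: with a double-zeta basis, partners that sit close use each other's basis functions, so the complex and the saddle point both come out a few kcal/mol too low relative to the separated molecules.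

Where does the step lead? The path has a -45.6 kcal/mol reaction energy in electronic energy between the minima at the two ends of the path at B3LYP-D3(BJ)/def2-SVP in the gas phase. The step shows a -55.0 kcal/mol reaction energy in electronic energy between the minima at the two ends of the path at ωB97M-V/def2-TZVP//B3LYP-D3(BJ)/def2-SVP in the gas phase.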